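Bonds to watch in `C1N(c2nc[n:9]c3c2c(no3)C)C[C@@H](CC1)C(=O)NCc1ccc(cc1)OC.c1cc(F)ccc1[CH2:3][Br:4]>>C1[C@H](CN(CC1)c1nc[n+:9]([CH2:3]c2ccc(F)cc2)c2onc(C)c12)C(NCc1ccc(OC)cc1)=O.[Br-:4]`: N9-C3 is the one to make, C3-Br4 the one to break. The substrate carries a six-membered ring fused to a five-membered ring. N9 is a member of the six-membered one, bonded to two ring carbons and neutral in the reactant. C3 is the methylene carbon of the fluorobenzyl bromide, bonded to Br4 and to the fluorophenyl ring. In the product N9 bears a formal plus charge and Br4 stands alone as bromide. What happens here is a displacement of halide from an alkyl halide by the ring nitrogen of a pyridine-type ring.

Open questions for my later self: how high is the saddle point between these two sides? Does that height stay one number once the kind of energy changes? And once the zero changes?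

Convention first: the measure is gas-phase electronic energy, from the separated molecules, except where stated. The origin of both energies and geometries is OrbMol v2, a neural network potential. How high, then? The computation yields a 22.3 kcal/mol barrier, in electronic energy, above the separated molecules. The path began from one starting conformer.

Now the kind of energy. The treatment of low modes after Grimme places each vibration's entropy between that of a harmonic oscillator and that of a free rotor, nearer the rotor the softer the vibration, with zero-point energy and enthalpy left harmonic. With that treatment, the same saddle point carries a 37.5 kcal/mol barrier, in free energy (Grimme's treatment of low modes, at 298 K and 1 atm), above the isolated molecules. The barrier measured from the isolated molecules rises by 15.2 kcal/mol as free energy takes the place of electronic energy.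

Next, the zero. From where is the barrier counted? Two partners offer two zeros: the separate molecules, or the two bound in one structure. Back in electronic energy, the second zero gives a 32.6 kcal/mol barrier, in electronic energy, above the complex of both partners. The electronic barrier is 10.3 kcal/mol higher from the two partners' complex than from the separated molecules. In free energy, the same zero gives a 33.3 kcal/mol barrier, in free energy, above the complex of the two partners. The potential imitates ωB97M-V with def2-TZVPD.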